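A: The forecaster's first thought came from this drawing alone: `c1cncc([SiH2:7][CH2:2][C:4]#[N:6])c1>>c1cncc([SiH2:7][N:6]=[C:4]=[CH2:2])c1`. The forecaster thought of a silyl group crossing the cyano group from its carbon end to its nitrogen end.

B: Give me the class of the step, and then the atoms.

A: The step drawn here, read from left to right, is a 1,3 shift of silicon from carbon to nitrogen in alpha-silyl nitriles. On the left, Si7 carries the pyridine ring, two hydrogens and the methylene carbon C2, and C2 is joined to the cyano carbon C4. On the right, Si7 sits on N6, N6 is doubly bonded to C4, and C4 is doubly bonded to C2. Si7-N6 forms and Si7-C2 breaks.

B: What did the forecaster make of the ring?

A: The forecaster judged it a spectator, since no bond to it changes. It reasoned that the ring would help the nitrogen lone pair engage silicon. It also reasoned that the ring would make silicon less willing to let go of carbon. The two effects were expected to leave the barrier much as it would be otherwise.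

B: And what would the saddle point look like?

A: The forecaster pictured silicon bridging C2 and N6, with the nitrile bending toward it. It thought that silicon would tolerate such a bridging position comparatively well.

B: Then what should make the step costly?

A: Breaking the carbon-silicon bond should cost energy, with only a weakly basic nitrile nitrogen as the acceptor. Bending a linear nitrile should add to that cost.

B: And the balance between the two bonds to silicon?

A: The forecaster assumed the silicon-carbon and silicon-nitrogen bonds to be comparable in strength. From that it concluded that the transition state would be central. Si7-C2 should be stretched beyond its usual length, and Si7-N6 should be somewhat longer than a usual single bond. The forecaster expected the two partial bonds to be of similar extension.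

B: How high does the climb go?

A: The level is ωB97M-V/def2-TZVP//B3LYP-D3(BJ)/def2-SVP in the gas phase, the energies are given in electronic energy and a barrier is counted from the reactant at its lowest located minimum, unless something else is named. The calculation gives a barrier that comes to 51.8 kcal/mol above the reactant at its lowest located minimum, in electronic energy at ωB97M-V/def2-TZVP//B3LYP-D3(BJ)/def2-SVP in the gas phase. The blind forecast of 37.0 kcal/mol for the barrier in electronic energy above the reactant at its lowest located minimum at ωB97M-V/def2-TZVP//B3LYP-D3(BJ)/def2-SVP in the gas phase was 14.8 kcal/mol too low.

B: And where does the step end?

A: It closes with a reaction energy of 10.5 kcal/mol between the reactant and the product, each at its lowest located minimum, in electronic energy at ωB97M-V/def2-TZVP//B3LYP-D3(BJ)/def2-SVP in the gas phase.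

B: Take the geometry now, starting with the bond that breaks.

A: The reactant end has Si7-C2 at 1.92 Å at the reactant end of the path, and the saddle point has Si7-C2 at 2.46 Å at the transition state. The forecast of 2.25 Å for Si7-C2 was 0.21 Å too short.

B: Now the bond that forms.

A: The product end of the path has Si7-N6 at 1.75 Å at the product end of the path, and the saddle point has Si7-N6 at 2.19 Å at the transition state. The forecast of 2.05 Å for Si7-N6 was 0.14 Å too short, which counts as a hit.

B: Does the path pause anywhere on the way?

A: Along the path the bonds change in one stage.

B: What do the charges do on the way to the saddle point?

A: The bond orders are of Wiberg's kind, in the IAO basis and the charges are IAO charges, at B3LYP-D3(BJ)/def2-SVP. Silicon starts with a charge of 0.80 e on Si7 at the reactant end of the path and stands at a charge of 0.96 e on Si7 at the transition state. The nitrogen starts with a charge of -0.25 e on N6 at the reactant end of the path and stands at a charge of -0.39 e on N6 at the transition state. The methylene carbon starts with a charge of -0.55 e on C2 at the reactant end of the path and stands at a charge of -0.52 e on C2 at the transition state.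

B: What of the carbon chain between the two ends?

A: The optimised structure has a C2-C4 bond order of 1.36, next to a C4-N6 bond order of 2.29.

B: And the two bonds to silicon?

A: There the saddle point holds an Si7-N6 bond order of 0.24, next to an Si7-C2 bond order of 0.25.

B: How far has each of them come?

A: Si7-N6 has covered 27% of the way to its product bond order, while Si7-C2 has covered 73% of the way to its product bond order. On average the two forming and breaking bonds stand at 50% of their change in bond order. The blind forecast that the transition state would be central holds: the saddle point is central.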